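`N#Cc1ccc([C:8]2=[CH:3][CH2:1][O:4][S@:9](=O)[CH2:2]2)cc1>>N#Cc1ccc([C:8]([CH:3]=[CH2:1])=[CH2:2])cc1.O=[S:9]=[O:4]`

`O=[S@@:9]1[CH2:2][CH:8]=[CH:3][CH2:1][O:4]1>>O=[S:9]=[O:4].[CH2:2]=[CH:8][CH:3]=[CH2:1]`

Read from left to right, both reactions drawn here are of one class: each is a retro-hetero-Diels-Alder loss of sulfur dioxide from a sultine to a diene.

The single change between the two structures is the group on C8: the 4-cyanophenyl member carries there a benzene ring with a cyano group para to the point of attachment, and the hydrogen member carries a hydrogen atom. Each reactant is a six-membered ring of C8, C3, C1, O4, S9 and C2, with a double bond between C8 and C3 and an exocyclic oxygen doubly bonded to S9. In both members the same two bonds break, C2-S9 and C1-O4, and no bond forms between atoms that are apart in the reactant. The remaining changes lie along bonds already drawn: C2-C8 rises to a double bond, C3-C1 rises to a double bond, O4-S9 rises to a double bond, and C8-C3 drops to a single bond. The varied group therefore stands on a reacting atom. C8 lies next to C2, whose bond to S9 breaks, and it keeps all its neighbours while the orders of its two ring bonds change. The bond from C8 to the varied group stays intact, and the cyano group lies further off, across the benzene ring. The products are sulfur dioxide, which holds S9, O4 and the exocyclic oxygen, and an open-chain diene built on C2, C8, C3 and C1: butadiene from the hydrogen member, and butadiene bearing the 4-cyanophenyl group on C8 from the 4-cyanophenyl member.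

The two barriers have one kind of zero: the reactant at its lowest located minimum; one set of geometries, from B3LYP-D3(BJ)/def2-SVP, serves both levels; the barriers are told in electronic energy, in the gas phase; a gap is called only where it is larger than 1.0 kcal/mol.

At B3LYP-D3(BJ)/def2-SVP the calculation gives 19.0 kcal/mol for the 4-cyanophenyl member and 21.5 kcal/mol for the hydrogen member; the gap is 2.5 kcal/mol, and the lower barrier is the 4-cyanophenyl member's.

At ωB97M-V/def2-TZVP, the 4-cyanophenyl member has a barrier of 23.3 kcal/mol and the hydrogen member one of 26.0 kcal/mol; the gap is 2.7 kcal/mol, and the lower barrier is the 4-cyanophenyl member's.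

The change from B3LYP-D3(BJ)/def2-SVP to ωB97M-V/def2-TZVP moves the 4-cyanophenyl member's barrier by +4.3 kcal/mol and the hydrogen member's by +4.5 kcal/mol; taken as the hydrogen member's barrier less the 4-cyanophenyl member's, the gap is +2.5 kcal/mol at B3LYP-D3(BJ)/def2-SVP and +2.7 kcal/mol at ωB97M-V/def2-TZVP, a move of 0.2 kcal/mol.

For the 240 pairs counted in this class, which 221 reactions make up, barriers move by 5.6 kcal/mol in the median, gaps by 0.4 kcal/mol, each taken without its sign; in eight of ten pairs the gap moves by 1.2 kcal/mol at most; where the gap is called at B3LYP-D3(BJ)/def2-SVP, in 117 pairs, the order holds at ωB97M-V/def2-TZVP in 87, turns in 1 and is too close to call in 29; the count holds this pair too.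

If a further pair of this class is in question, the estimate of the gap at ωB97M-V/def2-TZVP is the gap at B3LYP-D3(BJ)/def2-SVP, to within 1.2 kcal/mol in eight cases of ten; a barrier by itself moves by 5.6 kcal/mol in the median, at least twice as far as a gap (0.4 kcal/mol); the 1.2 kcal/mol comes from the spread of the gaps' moves and holds nothing of the error of either level.

Worked on this pair: a move of 0.2 kcal/mol, within the 1.2 kcal/mol that eight of ten keep; and the order stands: the lower barrier is the 4-cyanophenyl member's at B3LYP-D3(BJ)/def2-SVP and at ωB97M-V/def2-TZVP.

How often such an estimate holds was counted on some computed cases of the class; for further cases it may hold less often.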